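Student: How high is the barrier when these two molecules swap a pair of hydrogen atoms, and what does the transition state look like?

Tutor: Let me begin with a forecaster who saw only the drawn structures. The forecaster thought at once of a double hydrogen transfer running through a ring of reacting atoms. It reasoned that one molecule would hand over two hydrogen atoms and that the other would take them up across its cumulated carbon-carbon double bond. The forecaster judged that the two sides should lie close in energy, since what one molecule would give up in conjugation the other should win back as an ordinary imine. From that balance it expected a central transition state. For the barrier, the forecaster reasoned that a cyclic transfer with no acid or base to help should cost a good deal of energy, and it thought that the polarisation of the two molecules would take a little off. For the hydrogen passing from carbon to carbon, it expected both bonds to be stretched, and it guessed that the forming one would be slightly the longer.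

Now to the molecules themselves. To have names for them, partner A is `C/C=[CH:6]/[NH2:2]`, which bears N2, H2, C6 and H6, and partner B is `[CH2:5]=[C:1]=N`, which bears C1 and C5. The whole step reads `N=[C:1]=[CH2:5].C/C=[CH:6]/[NH2:2]>>[H]/N=[CH:1]\[CH3:5].CC=[C:6]=[NH:2]`. Read off the drawing, C1-H6 forms and C5-H2 forms, while H6-C6 breaks and H2-N2 breaks. The reacting atoms C1, C5, H2, N2, C6 and H6 make a ring of six atoms at the transition state.

Take the geometry next, starting with the hydrogen that travels between the two carbon atoms. On the accepting side the optimised structure has a C1-H6 distance of 1.45 Å at the transition state. Regarding this new bond, the forecast of 1.42 Å for C1-H6 came out 0.03 Å too short, which counts as a hit. On the side that H6 leaves, the calculation finds an H6-C6 distance of 1.26 Å, to be set beside an H6-C6 distance of 1.10 Å at the reactant end of the path. The blind forecast of 1.37 Å for H6-C6 at the transition state came out 0.11 Å too long, which counts as a hit. For the other hydrogen, the saddle point shows a C5-H2 distance of 1.32 Å and an H2-N2 distance of 1.36 Å.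

How far has each bond come at that point? A word on terms is needed here: by bond order is meant the Wiberg bond order in the IAO basis, by charge the IAO charge, at B3LYP-D3(BJ)/def2-SVP. For the pair around H6, C1-H6 has covered 39% of the way to its product bond order at the transition state, and H6-C6 has covered 40% of the way to its product bond order. For the pair around H2, C5-H2 has covered 55% of the way to its product bond order, and H2-N2 has covered 55% of the way to its product bond order. Over the whole set, the four forming and breaking bonds have made 47% of their change in bond order on average. As to where the saddle point lies along the way, the blind forecast that the transition state would be central holds: the transition state is central.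

That leaves your question about the height. A convention comes with it: unless something else is named, an energy here is an electronic energy at ωB97M-V/def2-TZVP on geometries from B3LYP-D3(BJ)/def2-SVP in the gas phase, and a barrier is counted from the separated molecules. Between the two sides the computed result is a reaction energy of -1.4 kcal/mol in electronic energy between the separate, relaxed molecules of the two sides at ωB97M-V/def2-TZVP//B3LYP-D3(BJ)/def2-SVP in the gas phase. The climb to the six-atom ring comes out as a barrier in electronic energy above the separated molecules at ωB97M-V/def2-TZVP//B3LYP-D3(BJ)/def2-SVP in the gas phase that comes to 58.7 kcal/mol. On that height, the blind forecast of 31.0 kcal/mol for the barrier in electronic energy above the separated molecules at ωB97M-V/def2-TZVP//B3LYP-D3(BJ)/def2-SVP in the gas phase came out 27.7 kcal/mol too low.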